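`FC(F)(F)[C:6]#[N+:4][S-:1].C/[CH:8]=[N:9]/c1ccc(Cl)cc1`

Both reactions start from the same partner, `C/[CH:8]=[N:9]/c1ccc(Cl)cc1`, and in both a ring closes through S1, N4, C6, N9 and C8. The other partner is drawn as a chain in which C6 is triply bonded to N4 and N4 is bonded to S1, with a formal positive charge on N4 and a formal negative charge on S1. The trifluoromethyl member runs as `FC(F)(F)[C:6]#[N+:4][S-:1].C/[CH:8]=[N:9]/c1ccc(Cl)cc1>>C[C@H:8]1[S:1][N:4]=[C:6](C(F)(F)F)[N:9]1c1ccc(Cl)cc1`. Across this step C6-N9 forms and S1-C8 forms. C6-N4 drops to a double bond, and N9-C8 drops to a single bond.

The two reactions differ in one place: the group on C6. It is the trifluoromethyl group in `FC(F)(F)[C:6]#[N+:4][S-:1]` and the cyanomethyl group in `N#CC[C:6]#[N+:4][S-:1]`. C6 is itself a reacting atom, one that gains a bond to N9, and the varied group is attached directly to it. S1 and C8, the atoms of the second new bond, carry no part of that group. Two questions are open. What does the change do to the barrier? And what becomes of each new bond at the transition state?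

For the energies, the level is ωB97M-V/def2-TZVP//B3LYP-D3(BJ)/def2-SVP in the gas phase and the energies are given in electronic energy, unless something else is named; a barrier is counted from the separated molecules. Across the pair, going from the cyanomethyl member to the trifluoromethyl member lowers the barrier in electronic energy above the separated molecules at ωB97M-V/def2-TZVP//B3LYP-D3(BJ)/def2-SVP in the gas phase by 1.3 kcal/mol, from -0.7 kcal/mol to -2.0 kcal/mol.

For the comparison of the transition states, by bond order is meant the Wiberg bond order in the IAO basis, by charge the IAO charge, at B3LYP-D3(BJ)/def2-SVP. The varied group stands on C6. The bond to ask about next is therefore the one that C6 gains. In the optimised structures, C6-N9 at the transition state of the trifluoromethyl member, 1.98 Å, is shorter than that bond at the transition state of the cyanomethyl member, 2.03 Å. What of the second new bond, which joins S1 and C8? Here the calculation finds that S1-C8 at the transition state of the trifluoromethyl member, 3.17 Å, is longer than that bond at the transition state of the cyanomethyl member, 2.84 Å. Which of the two new bonds has come further in the trifluoromethyl member? On that point, at the transition state of the trifluoromethyl member, C6-N9 is further along than S1-C8. As for the position on the path, the transition state is early in both members.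

Where does the step end? Each member arrives at its ring, and the reaction energy in electronic energy between the separate, relaxed molecules of the two sides at ωB97M-V/def2-TZVP//B3LYP-D3(BJ)/def2-SVP in the gas phase for the cyanomethyl member, -52.8 kcal/mol, is higher than that for the trifluoromethyl member, -53.9 kcal/mol.

Back at the transition state, the reacting atoms remain to be read one at a time. At C6, the atom that carries the varied group, the charge on C6 at the transition state of the trifluoromethyl member, 0.07 e, is more negative than that at the transition state of the cyanomethyl member, 0.16 e. At C8, the computed result is that the charge on C8 at the transition state of the cyanomethyl member, 0.06 e, and that at the transition state of the trifluoromethyl member, 0.08 e, are about the same. N9 is the atom that C6 bonds to, and at N9 the charge on N9 at the transition state of the cyanomethyl member, -0.25 e, is more negative than that at the transition state of the trifluoromethyl member, -0.20 e. Does the charge on N9 go along with the barrier in this pair?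

In this pair the lower barrier in electronic energy above the separated molecules at ωB97M-V/def2-TZVP//B3LYP-D3(BJ)/def2-SVP in the gas phase goes with the less negative charge on N9 at the transition state.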